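Given `CS[CH:6]=[C:7]=O.CO[C:8](OC)=[CH2:2]>>CO[C:8]1(OC)[C:7](=O)[C@H:6](SC)[CH2:2]1`, which bonds have to be made, which double bonds become single, and what barrier does the step have in two kinds of calculation?

C6-C2 and C7-C8 are the two bonds to be made, and C6-C7 and C8-C2 are the two double bonds that become single. The step drawn here, read from left to right, is a [2+2] cycloaddition of a ketene with an alkene to a cyclobutanone.

The ketene is `CS[CH:6]=[C:7]=O`. Its C6 is a methine carbon, bearing one hydrogen and a methylthio group attached through sulfur. C7, the neighbour of C6, bears the oxygen and no other substituent, so this carbon carries two double bonds, one to C6 and one to oxygen. The alkene is `[CH2:2]=[C:8](OC)OC`. Its C2 is a methylene end with two hydrogens, while C8 bears two methoxy groups and no hydrogen.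

The labels fix how the ends pair up: C6 bonds to the methylene end C2, and C7 bonds to C8, the carbon with the two methoxy groups. The two molecules add with no atom lost, and the carbon-oxygen double bond at C7 stays in place.

What is new in the product is a ring of four carbons, running C8, C7, C6, C2 and closing back to C8. In this ring C7 is a ketone carbon, C8 keeps both methoxy groups, and C2 is a ring methylene. C6 bears its hydrogen and the methylthio group and is now a stereocentre, drawn with one configuration.

The geometries come from B3LYP-D3(BJ)/def2-SVP; the barriers, electronic energies in the gas phase, count from the separated molecules. This step's barrier reads 20.1 kcal/mol at B3LYP-D3(BJ)/def2-SVP and 25.0 kcal/mol at B3LYP-D3(BJ)/def2-TZVP, a move by +4.9 kcal/mol. That move has a median of +2.9 kcal/mol in its class (87 steps computed alike) and runs from +2.0 kcal/mol to +4.0 kcal/mol in eight of ten: this step lies over the upper end of that span. Add the class's median to a barrier at B3LYP-D3(BJ)/def2-SVP: in eight of ten or more of these steps the sum lay within 1.1 kcal/mol of the barrier at B3LYP-D3(BJ)/def2-TZVP; on a next step of the class allow for as much. This step's own sum, 23.0 kcal/mol, misses its barrier at B3LYP-D3(BJ)/def2-TZVP by 2.0 kcal/mol: more than the allowance; without the median added the miss is 4.9 kcal/mol; this step is one of the 87 steps counted.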